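`c1ccc([N-:2][N+:7]#[CH:3])cc1.O=[N+]([O-])[CH:5]=[CH2:4]`

Five atoms make up the ring in which the bonds change: C3, N7 and N2 from the partner that bears the phenyl group, and C5 and C4 from the partner that bears the nitro group. The reaction as drawn is `c1ccc([N-:2][N+:7]#[CH:3])cc1.O=[N+]([O-])[CH:5]=[CH2:4]>>O=[N+]([O-])[C@@H:5]1[CH:3]=[N:7][N:2](c2ccccc2)[CH2:4]1`. The step drawn here, read from left to right, is a 1,3-dipolar cycloaddition of a nitrile imine to an alkene.

The first partner, `[CH:3]#[N+:7][N-:2]c1ccccc1`, is built on a chain of three atoms. C3 carries one hydrogen and is triply bonded to N7, N7 bears a positive formal charge, and N2, singly bonded to N7, bears a negative formal charge and the phenyl group. The second partner, `[CH2:4]=[CH:5][N+](=O)[O-]`, has two carbons joined by a double bond: C5 carries the nitro group and one hydrogen, and C4 is a methylene end. The two ends of the chain, C3 and N2, are the atoms that take up these carbons, C3 binding C5 and N2 binding C4. Two bonds form, C3-C5 and N2-C4, and C5-C4 drops to a single bond. C3-N7 is drawn triple on the left and double on the right. In the product, `O=[N+]([O-])[C@@H:5]1[CH:3]=[N:7][N:2](c2ccccc2)[CH2:4]1`, the ring as drawn has five members: C3 and N7 are joined by a double bond, N2 holds the phenyl group, C4 is a methylene group between N2 and C5, and C5 holds the nitro group. N7 and N2 carry no formal charge there.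

Energies are given in electronic energy at B3LYP-D3(BJ)/def2-SVP in the gas phase, unless something else is named, and a barrier is counted from the complex of the two partners. By bond order is meant the Wiberg bond order in the IAO basis. The path runs in one stage.

Where does the transition state lie? The transition state comes at 33% of the stretch of the path in which the bonds change. How high does it stand? The step has a barrier of 6.2 kcal/mol in electronic energy above the complex of the two partners at B3LYP-D3(BJ)/def2-SVP in the gas phase. Beside this stands a barrier of 7.8 kcal/mol in electronic energy above the complex of the two partners at ωB97M-V/def2-TZVP//B3LYP-D3(BJ)/def2-SVP in the gas phase. How far have the bond changes come at that point? Judged by how far the bond changes have come at the transition state, 24% on average (under 40% early, over 60% late), the transition state is early; the per cent of the stretch says where it lies on the way, which is another measure.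

How long are C3-C5 and N2-C4 beyond the transition state? 52% into the stretch of the path in which the bonds change, the electronic energy at B3LYP-D3(BJ)/def2-SVP in the gas phase stands at 1.8 kcal/mol above the complex of the two partners; C3-C5 is 2.08 Å long (bond order 0.49), N2-C4 is 2.14 Å long (0.46). And how close do C3 and C5 come, and N2 and C4, toward the close of the stretch? 96% into that stretch the energy stands at -41.8 kcal/mol; C3-C5 is 1.56 Å long (bond order 0.96), N2-C4 is 1.68 Å long (0.87).

At 96% of that stretch the path is not yet at its end: the energy there lies 15.6 kcal/mol above the minimum at the product end of the path. The calculation gives a reaction energy of -57.4 kcal/mol in electronic energy between the minima at the two ends of the path at B3LYP-D3(BJ)/def2-SVP in the gas phase.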